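The problem as it is set: the reaction is `CC[CH2:4][NH:1][CH:8]=[O:5]>>[H]/[N:1]=[CH:8]/[O:5][CH2:4]CC`. How high is the barrier above the reactant, and where between the two sides does the transition state stand? The answer is wanted in the following convention. Bond orders (Wiberg, IAO basis) and IAO charges are ours, at B3LYP-D3(BJ)/def2-SVP on the geometries of the data set of Grambow, Pattanaik and Green, as is any energy named at that level. The saddle point and the energies at ωB97X-D3/def2-TZVP are that set's own: electronic energies in the gas phase, each side as the set optimised it. The set checked that the motion of the imaginary mode fits the bonds that change, and it reports no path followed down from the saddle point.

What has to be known about the bonds? In the reactant the propyl group hangs on nitrogen through C4, and C8 carries both N1 and O5. In the product the same carbon hangs on oxygen. C4-N1 breaks and C4-O5 forms. C8 is double-bonded to O5 in the reactant and to N1 in the product. The hydrogen on N1 is there on both sides. The reacting atoms N1, C8, O5 and C4 make a ring of four.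

What would one say of such a ring without a computer? The forecaster reasoned that a saturated carbon has no orbital suited to bridging two atoms so close to each other, so the barrier should lie beyond that of ordinary polar or pericyclic steps. It thought that the ethyl group on C4 would trim the cost only mildly. The forecaster pictured C4 roughly equidistant from its two partners, and it expected both partial bonds to be stretched, with the one to nitrogen the longer.

How long are the two partial bonds? The calculation gives lengths of 2.13 Å for C4-O5 and 2.23 Å for C4-N1 at the transition state. On the forming bond: the forecast of 2.00 Å for C4-O5 is 0.13 Å shorter than the calculated value and counts as a hit. On the breaking bond: the forecast of 2.05 Å for C4-N1 is 0.18 Å shorter than the calculated value.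

How much bonding do these lengths carry? The calculation gives a C4-O5 bond order of 0.35 and a C4-N1 bond order of 0.38. On the position of the saddle point: on average the two forming and breaking bonds stand at 50% of their change in bond order, and the transition state is central.

How high is the climb? The calculation gives a barrier above the reactant that comes to 74.2 kcal/mol. On the barrier: the blind forecast of 65.0 kcal/mol for the barrier lies 9.2 kcal/mol under the calculated value.

What of the other side? The calculation gives a reaction energy of 18.1 kcal/mol. For the way back it gives a reverse barrier above the product that comes to 56.1 kcal/mol.

Answer: a barrier of 74.2 kcal/mol above the reactant at ωB97X-D3/def2-TZVP; a central transition state.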